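Start with what sits around the reacting atoms. The diazo compound `CC(=O)[CH:4]=[N+:7]=[N-:9]` carries an acetyl group on C4, and C4 also bears one hydrogen. N7 is the middle nitrogen with the formal positive charge, and N9 is the terminal nitrogen with the formal negative charge. The alkene `C[C:8](C1CC1)=[CH2:5]` has an unsubstituted methylene end, C5, and a carbon, C8, that holds both a methyl group and a cyclopropyl ring. The product `CC(=O)[C@H:4]1[N:7]=[N:9][C@:8](C)(C2CC2)[CH2:5]1` is a ring of five atoms as drawn, with the acetyl group still on C4 and the methyl and cyclopropyl groups still on C8.

Reading the two drawings against each other gives the bond changes. C4-C5 forms, which joins the acetyl-bearing carbon to the methylene end. N9-C8 forms, which joins the terminal nitrogen to the carbon with two substituents. C4-N7 drops to a single bond, and C5-C8 drops to a single bond as well. The nitrogen pair N7 and N9 ends as the double bond of the new ring. At the saddle point the reacting atoms C4, N7, N9, C8 and C5 make up a ring of five atoms, and the acetyl carbonyl group is s-trans to the C4-N7 bond.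

Several things are open. Where on the path does the transition state lie? How high is the climb? Which of the two new bonds has come further at the top? Is there one stage of bond change or several?

Two conventions are needed to follow the path. For the bookkeeping of bonds, bond orders are Wiberg bond orders in the IAO basis and charges are IAO charges. For the energies, energies are given in electronic energy at B3LYP-D3(BJ)/def2-SVP in the gas phase, unless something else is named, and a barrier is counted from the complex of the two partners.

The place to begin is the reactant end of the path, and the thing to look at is the gap between each pair of atoms that will be joined. In the calculation, at 4% of the stretch of the path in which the bonds change the electronic energy at B3LYP-D3(BJ)/def2-SVP in the gas phase is 12.0 kcal/mol above the complex of the two partners, with C4-C5 at 2.60 Å (bond order 0.06), N9-C8 at 2.54 Å (0.06).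

Next comes the top of the profile, with the same two gaps and their bond orders to look at. As for its place, the transition state lies at 39% of the stretch of the path in which the bonds change. There, at 39% of the stretch of the path in which the bonds change the electronic energy at B3LYP-D3(BJ)/def2-SVP in the gas phase is 21.6 kcal/mol above the complex of the two partners, with C4-C5 at 2.21 Å (bond order 0.36), N9-C8 at 2.22 Å (0.31). Judged by how far the bond changes have come, the transition state is early.

How do the two new bonds compare at this point? At the transition state, C4-C5 and N9-C8 are about equally far along. On the question of stages, along the path the bonds change in one stage.

What remains is the height of the climb. The path itself shows a 21.6 kcal/mol barrier in electronic energy above the complex of the two partners at B3LYP-D3(BJ)/def2-SVP in the gas phase. A single-point energy on the same geometries yields a 24.2 kcal/mol barrier in electronic energy above the complex of the two partners at ωB97M-V/def2-TZVP//B3LYP-D3(BJ)/def2-SVP in the gas phase.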